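An acetyl group and a terminal oxygen atom share one nitrogen atom in the reaction `C[C:6](=O)/[N+:5]([O-:8])=[N:9]\O>>C[C:6](=O)[O:8]/[N:5]=[N:9]/O`. A class here gathers steps in which the same bonds change; in this step a carbon-oxygen bond forms and a carbon-nitrogen bond breaks; its fellow members are steps that start from one molecule, from a public data set, recomputed here. In the steps of one class the same bonds change and the same ones share an atom; the members have at most 10 non-hydrogen atoms. The reactant is a neutral molecule with separated formal charges: N5 bears the positive charge and O8 the negative one. N5 has three neighbours, C6, O8 and N9, and it is joined to N9 by a double bond. C6 is the carbonyl carbon of the acetyl group, and it carries a methyl group and a doubly bonded oxygen atom beside its bond to N5. O8 is bonded to N5 alone. N9 bears a hydroxy group. The two atoms that become bonded, C6 and O8, are therefore both neighbours of N5 in the reactant. C6-O8 forms and C6-N5 breaks in the same step, and the acetyl group changes its seat from N5 to O8. At the saddle point three of the four labelled atoms, C6, N5 and O8, form a ring, and N9 lies outside it. What is new in the product is the bond C6-O8: O8 now bears the acetyl group and links it to N5, N5 has two neighbours, O8 and N9, and neither of these atoms carries a formal charge. In this class one molecule passes through the saddle point; level, geometries and harmonic frequencies: B3LYP-D3(BJ)/def2-SVP; an ideal gas, 298.15 K, 1 atm; barriers count from the minimum at the reactant end of the path. A free energy of activation holds more than the electronic barrier: the changes in zero-point energy and thermal enthalpy, and the entropy change times minus the temperature. For this step the calculation gives 22.3 kcal/mol in electronic energy and 21.7 kcal/mol in free energy: its correction is -0.6 kcal/mol. -2.3 kcal/mol is the median correction over 137 of the class's steps, and -3.4 kcal/mol to -0.6 kcal/mol holds four in five of them; the step told here lies at the upper end of that range. For a further step of the class: its electronic barrier less 2.3 kcal/mol, margin 1.7 kcal/mol: enough in at least four of five counted steps. Checked on this step itself: 20.0 kcal/mol from the rule, 21.7 kcal/mol from the calculation, a distance of 1.7 kcal/mol, inside the margin.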